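Take the reactant end of the path, where every bond is still as drawn. The reaction is `[F-:2].CC(C)[N+:9](C)(C)[CH3:1]>>[F:2][CH3:1].CC(C)[N:9](C)C`. On the left stand two species, the fluoride anion `[F-:2]` and the cation `CC(C)[N+:9](C)(C)[CH3:1]`. F2 carries the negative charge and is bonded to nothing. N9 carries the positive charge and is bonded to four carbons: the central carbon of an isopropyl group, two unlabelled methyl carbons and C1, the carbon of a third methyl group. A sceptic counts the atoms on the right before believing the arrow. There stand `[CH3:1][F:2]`, in which F2 is bonded to C1, and `CC(C)[N:9](C)C`, a neutral amine in which N9 keeps three carbons. Every atom on the left is found again on the right. Anyone who doubts the labels can check them: C1 is the one carbon labelled on the left, and it is the carbon bonded to F2 on the right. Two bonds are affected: F2-C1 forms, and C1-N9 breaks. The isopropyl group and the two unlabelled methyl groups stay on N9 in the drawing.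

The step drawn here, read from left to right, is a bimolecular nucleophilic substitution at an onium salt by an anion. The path runs in one stage.

Energies and bond orders enter from here on, and their terms come first. Unless the sentence names something else, read every energy as electronic energy at B3LYP-D3(BJ)/ma-def2-SVP (with p functions on hydrogen) in a conductor-like polarizable continuum model of acetonitrile and every barrier as measured from the complex of the two partners; the geometries were optimised in that medium too. Charges are IAO charges and bond orders are Wiberg bond orders in the IAO basis.

C1 is the one atom that both changing bonds share, and it is the atom to watch. Where do F2 and N9 stand from C1 near the start of the stretch? 5% of the way along the stretch of the path in which the bonds change, the electronic energy at B3LYP-D3(BJ)/ma-def2-SVP (with p functions on hydrogen) in a conductor-like polarizable continuum model of acetonitrile lies 7.0 kcal/mol above the complex of the two partners; F2-C1 measures 2.32 Å (bond order 0.05), C1-N9 measures 1.58 Å (0.87).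

Next comes the top of the path, the point a sceptic wants pinned down. Where does the transition state lie? The transition state lies at 53% of the stretch of the path in which the bonds change. And what do F2-C1 and C1-N9 measure at that place? 53% of the way along the stretch of the path in which the bonds change, the electronic energy at B3LYP-D3(BJ)/ma-def2-SVP (with p functions on hydrogen) in a conductor-like polarizable continuum model of acetonitrile lies 27.2 kcal/mol above the complex of the two partners; F2-C1 measures 1.83 Å (bond order 0.42), C1-N9 measures 2.07 Å (0.41). How far have the bond changes come there, taken over both bonds? Judged by how far the bond changes have come at the transition state, 53% on average (under 40% early, over 60% late), the transition state is central; the per cent of the stretch says where it lies on the way, which is another measure. How high is that top, counted by two methods? The calculation assigns it a barrier of 27.2 kcal/mol at B3LYP-D3(BJ)/ma-def2-SVP (with p functions on hydrogen) in a conductor-like polarizable continuum model of acetonitrile, in electronic energy, above the complex of the two partners. Right beside it stands a barrier of 22.8 kcal/mol at ωB97M-V/def2-TZVP//B3LYP-D3(BJ)/ma-def2-SVP (with p functions on hydrogen) in a conductor-like polarizable continuum model of acetonitrile, in electronic energy, above the complex of the two partners.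

Now back to C1, F2 and N9. What do F2-C1 and C1-N9 measure at the outer part of the stretch? 97% of the way along the stretch of the path in which the bonds change, the electronic energy at B3LYP-D3(BJ)/ma-def2-SVP (with p functions on hydrogen) in a conductor-like polarizable continuum model of acetonitrile lies 14.7 kcal/mol above the complex of the two partners; F2-C1 measures 1.42 Å (bond order 0.81), C1-N9 measures 2.51 Å (0.06). Note that at 97% of that stretch the path is not yet at its end: the energy there lies 4.7 kcal/mol above the minimum at the product end of the path. The full path carries a reaction energy of 10.0 kcal/mol at B3LYP-D3(BJ)/ma-def2-SVP (with p functions on hydrogen) in a conductor-like polarizable continuum model of acetonitrile, in electronic energy, between the minima at the two ends of the path.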